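`CO[C:2]1=[CH:6][S:7][C@H:3]1C`

A: The methoxy group sits on C2, the methyl group and one hydrogen sit on C3, and C6 carries one hydrogen between C2 and the sulfur S7. The step is `CO[C:2]1=[CH:6][S:7][C@H:3]1C>>CO/[C:2]([CH:6]=[S:7])=[CH:3]\C`. The ring drawn on the left has four members: C2, C6, S7 and C3.

B: What must change, going by the drawings?

A: S7-C3 breaks. S7-C6 rises to a double bond, C2-C3 rises to a double bond, and C6-C2 drops to a single bond. The methoxy group stays on C2 and the methyl group stays on C3. As drawn, from left to right, this step is a four-electron ring opening of a 2H-thiete.

B: Where was the geometry found?

A: The saddle point and the minima on both sides were optimised at B3LYP-D3(BJ)/def2-SVP in the gas phase. Every other level here is a single point on those structures.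

B: Then three things are open. How high is the barrier at the geometry's own level? What does each of the other levels give for this saddle point? And what reaction energy goes with each level?

A: The level is B3LYP-D3(BJ)/def2-SVP in the gas phase, the energies are given in electronic energy and a barrier is counted from the reactant at its lowest located minimum, unless something else is named. In the calculation, keeping the structures of the saddle point and of the minima on both sides as B3LYP-D3(BJ)/def2-SVP gave them, the barrier in electronic energy above the reactant at its lowest located minimum in the gas phase is 23.8 kcal/mol at B3LYP-D3(BJ)/def2-SVP, 23.9 kcal/mol at B3LYP-D3(BJ)/def2-TZVP, 29.3 kcal/mol at M06-2X/6-311+G(d,p), 30.4 kcal/mol at M06-2X/def2-TZVP, 30.4 kcal/mol at ωB97M-V/def2-TZVP and 30.5 kcal/mol at ωB97X-D/def2-TZVP.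

B: Now the reaction energies, in the same order of levels. What does the geometry's own level give for the open chain against the ring?

A: The calculation gives a reaction energy that comes to -6.1 kcal/mol between the reactant and the product, each at its lowest located minimum, in electronic energy at B3LYP-D3(BJ)/def2-SVP in the gas phase.

B: And the next level in line?

A: Next comes a reaction energy that comes to -5.4 kcal/mol between the reactant and the product, each at its lowest located minimum, in electronic energy at B3LYP-D3(BJ)/def2-TZVP//B3LYP-D3(BJ)/def2-SVP in the gas phase.

B: The next pair shares one functional across two basis sets.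

A: The first of the pair has a reaction energy that comes to -1.7 kcal/mol between the reactant and the product, each at its lowest located minimum, in electronic energy at M06-2X/6-311+G(d,p)//B3LYP-D3(BJ)/def2-SVP in the gas phase. The second has a reaction energy that comes to -0.7 kcal/mol between the reactant and the product, each at its lowest located minimum, in electronic energy at M06-2X/def2-TZVP//B3LYP-D3(BJ)/def2-SVP in the gas phase.

B: That leaves two levels.

A: Here the step has a reaction energy that comes to 0.6 kcal/mol between the reactant and the product, each at its lowest located minimum, in electronic energy at ωB97M-V/def2-TZVP//B3LYP-D3(BJ)/def2-SVP in the gas phase. The last level gives it a reaction energy that comes to 0.5 kcal/mol between the reactant and the product, each at its lowest located minimum, in electronic energy at ωB97X-D/def2-TZVP//B3LYP-D3(BJ)/def2-SVP in the gas phase.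

B: Back to the barrier. How large is each shift against the geometry's own level, taken in the same order?

A: From B3LYP-D3(BJ)/def2-SVP to B3LYP-D3(BJ)/def2-TZVP//B3LYP-D3(BJ)/def2-SVP the barrier, counted from the reactant at its lowest located minimum, moves by 0.1 kcal/mol: the two values count as about the same; both barriers are in electronic energy in the gas phase.

B: And at M06-2X/6-311+G(d,p)?

A: From B3LYP-D3(BJ)/def2-SVP to M06-2X/6-311+G(d,p)//B3LYP-D3(BJ)/def2-SVP the barrier, counted from the reactant at its lowest located minimum, rises by 5.5 kcal/mol; both barriers are in electronic energy in the gas phase.

B: At M06-2X/def2-TZVP?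

A: From B3LYP-D3(BJ)/def2-SVP to M06-2X/def2-TZVP//B3LYP-D3(BJ)/def2-SVP the barrier, counted from the reactant at its lowest located minimum, rises by 6.6 kcal/mol; both barriers are in electronic energy in the gas phase.

B: Then ωB97M-V/def2-TZVP?

A: From B3LYP-D3(BJ)/def2-SVP to ωB97M-V/def2-TZVP//B3LYP-D3(BJ)/def2-SVP the barrier, counted from the reactant at its lowest located minimum, rises by 6.6 kcal/mol; both barriers are in electronic energy in the gas phase.

B: And ωB97X-D/def2-TZVP?

A: From B3LYP-D3(BJ)/def2-SVP to ωB97X-D/def2-TZVP//B3LYP-D3(BJ)/def2-SVP the barrier, counted from the reactant at its lowest located minimum, rises by 6.7 kcal/mol; both barriers are in electronic energy in the gas phase.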